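`C[Si](C)(C)[C@@H:1]1[C:7](=O)[CH:6]=[C:8]1OC(F)(F)F>>C[Si](C)(C)/[CH:1]=[C:8](\OC(F)(F)F)[CH:6]=[C:7]=O`

`C[Si](C)(C)[C@H:1]1[C:7](=O)[CH:6]=[C:8]1c1ncco1>>C[Si](C)(C)/[CH:1]=[C:8](\c1ncco1)[CH:6]=[C:7]=O`

Read from left to right, both reactions drawn here are of one class: each is an electrocyclic ring opening of a cyclobutenone to a vinylketene.

Both reactions share one four-membered ring, made up of C1, C7, C6 and C8. In each reactant C1 carries a hydrogen and a trimethylsilyl group, C7 is the carbonyl carbon, C6 carries a hydrogen, and C6 and C8 are joined by the ring's double bond. The reorganisation of bonds is also common to both. C7-C1 breaks, which opens the ring. C8-C1 rises to a double bond, C6-C8 drops to a single bond, and C7-C6 rises to a double bond, leaving C7 doubly bonded to both C6 and its oxygen. The one group that is changed stands on C8: in the trifluoromethoxy member it is a trifluoromethoxy group, attached through its oxygen, and in the oxazol-2-yl member it is an oxazol-2-yl ring, a five-membered ring attached through the carbon between its nitrogen and its oxygen. C8 is no end of the bond that breaks, but it is a direct neighbour of C1, which is one. The products are vinylketenes: the trimethylsilyl group stands on C1, the varied group on C8, and the chain ends in the ketene carbon C7 with its oxygen.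

A barrier means, for both members, the height above the reactant at its lowest located minimum; at 1.0 kcal/mol or less a gap counts as too close to call; both levels use one set of geometries, optimised at B3LYP-D3(BJ)/def2-SVP; every barrier below is an electronic energy in the gas phase.

The trifluoromethoxy member's barrier stands at 22.0 kcal/mol and the oxazol-2-yl member's at 25.3 kcal/mol at B3LYP/def2-SVP; between the two lies a gap of 3.3 kcal/mol, the trifluoromethoxy member being the lower.

The barriers at B3LYP-D3(BJ)/def2-SVP are 21.8 kcal/mol for the trifluoromethoxy member and 24.9 kcal/mol for the oxazol-2-yl member, a gap of 3.1 kcal/mol with the trifluoromethoxy member as the lower.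

The change from B3LYP/def2-SVP to B3LYP-D3(BJ)/def2-SVP moves the trifluoromethoxy member's barrier by -0.2 kcal/mol and the oxazol-2-yl member's by -0.4 kcal/mol; the gap, the oxazol-2-yl member's barrier less the trifluoromethoxy member's, goes from +3.3 kcal/mol to +3.1 kcal/mol: a move of 0.2 kcal/mol.

Over 350 counted pairs, made of 307 reactions of this class, a barrier's move has a median size of 0.6 kcal/mol, a gap's move one of 0.3 kcal/mol, and eight of ten gaps move by no more than 0.7 kcal/mol; the order that is called at B3LYP/def2-SVP, in 221 pairs, stands at B3LYP-D3(BJ)/def2-SVP in 211, is turned round in none and is too close to call in 10; this pair is one of those counted.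

For a further pair of this class, the gap at B3LYP-D3(BJ)/def2-SVP is estimated as the gap at B3LYP/def2-SVP, plus or minus 0.7 kcal/mol in eight cases of ten; a barrier by itself moves by 0.6 kcal/mol in the median, at least twice as far as a gap (0.3 kcal/mol); how true either level is lies outside these numbers.

The gap of this pair moves by 0.2 kcal/mol, which lies within the 0.7 kcal/mol that covers eight cases of ten; and the order stands: the lower barrier is the trifluoromethoxy member's at B3LYP/def2-SVP and at B3LYP-D3(BJ)/def2-SVP.

How often such an estimate holds was counted on some computed cases of the class; for further cases it may hold less often.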